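`C[N:6]=[C:3]=Nc1cccnc1.[O:9]=[CH:5][OH:2]`

Student: Which bonds have to be made and broken when formic acid meets this carbodiimide, and what barrier should I carry away for the step?

Tutor: N6-H2 and C3-O9 have to be made and O2-H2 has to be broken in `C[N:6]=[C:3]=Nc1cccnc1.[O:9]=[CH:5][OH:2]>>C[NH:6]/[C:3](=N/c1cccnc1)[O:9][CH:5]=[O:2]`. As drawn, from left to right, this step is an addition of a carboxylic acid to a carbodiimide over a ring of six, giving the O-acylisourea. The left-hand molecule is a carbodiimide: C3 stands between two nitrogens, double-bonded to each and carrying no hydrogen. One of those nitrogens, N6, bears a methyl group; the other bears a pyridine ring, joined through a ring carbon that is separated from the ring nitrogen by one further carbon. The partner is formic acid, in which C5 carries one hydrogen, a double bond to O9 and a single bond to O2, while O2 carries H2. H2 passes from O2 to N6, which then holds it beside the methyl group. O9 is the oxygen that bonds to C3. C5-O2 rises to a double bond, while O9-C5 and N6-C3 each drop to a single bond. C5, with its hydrogen, ends as a formyl carbon on O9. One level serves throughout, B3LYP-D3(BJ)/def2-SVP, and the energies are electronic; a solvent model enters by single points alone, on the geometries optimised in the gas phase; every barrier is taken from the separated molecules. This step's barrier is 5.5 kcal/mol in a conductor-like polarizable continuum model of acetonitrile and 6.2 kcal/mol in the SMD (solvation model based on density) continuum model of acetonitrile, and the shift is +0.7 kcal/mol. Across the 69 steps counted in this class, the shifts centre on a median of +0.8 kcal/mol, with eight of ten inside +0.5 kcal/mol to +1.2 kcal/mol; this step is not one of the counted; it lies within that span. With a further step of the class in view, add 0.8 kcal/mol to its barrier in the conductor-like model of acetonitrile to estimate the one in the SMD model of acetonitrile; the margin that goes with the estimate is 0.4 kcal/mol (so far does the span reach from its median); such a margin leaves each model's own error aside. For the step at hand, 5.5 kcal/mol plus 0.8 kcal/mol gives 6.3 kcal/mol; the barrier computed in the SMD model of acetonitrile is 6.2 kcal/mol; the two lie 0.1 kcal/mol apart, inside the margin; with nothing added the gap would be 0.7 kcal/mol. For steps of this kind the more reliable ωB97M-V/def2-TZVP puts the gas-phase barrier about 6 kcal/mol higher than B3LYP-D3(BJ)/def2-SVP does.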